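In `COCC[CH:5]=[O+:3][BH3-:1]>>COCC[CH2:5][O:3][BH2:1]`, what does it take to make H1-C5 and break B1-H1?

The step drawn here, read from left to right, is a hydride shift from boron to carbon in the Lewis adduct of a borane and a carbonyl compound.

H1-C5 is the new bond, B1-H1 is lost, and C5-O3 drops to a single bond. On the left stands the adduct of borane with an aldehyde. B1 carries three hydrogens, H1 among them, and a formal negative charge. It is bonded to O3, which carries a formal positive charge and is double-bonded to C5. C5 bears one hydrogen of its own and a chain of two methylene groups ending in a methoxy group. On the right stands a neutral alkoxyborane. B1 has two hydrogens and O3 as its partners, with no formal charge on either atom. C5 is now a methylene carbon, the end of a chain of three methylene groups with the methoxy group at its other end.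

The energies are electronic, in the gas phase; the geometries come from B3LYP-D3(BJ)/def2-SVP and stay the same at both levels; by reaction energy is meant the difference between the reactant and the product, each at its lowest located minimum. From B3LYP-D3(BJ)/def2-SVP to B3LYP-D3(BJ)/def2-TZVP this step's reaction energy goes from -37.7 kcal/mol to -36.6 kcal/mol; that is a shift of +1.1 kcal/mol. In this class, with 253 steps counted, the shift has its median at +1.1 kcal/mol; +0.3 kcal/mol to +1.5 kcal/mol holds eight of ten; this step, one of those counted, lies inside that span. For a further step of this class, the reaction energy at B3LYP-D3(BJ)/def2-TZVP is estimated as the one at B3LYP-D3(BJ)/def2-SVP plus 1.1 kcal/mol, with a margin of 0.8 kcal/mol (how far that span reaches from its median); the margin tells how well the one level can stand in for the other in this class, not how accurate either is. Worked on this step, -37.7 kcal/mol plus 1.1 kcal/mol makes -36.6 kcal/mol: the value at B3LYP-D3(BJ)/def2-TZVP, to the tenth.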